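`CC(C)(C)[C:2](C)(C)[c:7]1[n:1][o:5][c:6](=O)[o:8]1`

Which bonds does the step below make and break, and where does that step stand within its class? C2 bears a tert-butyl group and two methyl groups, and its fourth bond runs to C7 of the ring in `CC(C)(C)[C:2](C)(C)[c:7]1[n:1][o:5][c:6](=O)[o:8]1>>CC(C)(C)[C:2](C)(C)[N:1]=[C:7]=[O:8].O=[C:6]=[O:5]`. As drawn, from left to right, this step is a loss of carbon dioxide from a dioxazolone to an isocyanate (the Lossen type). The left side holds one molecule, the dioxazolone `CC(C)(C)[C:2](C)(C)[c:7]1[n:1][o:5][c:6](=O)[o:8]1`, a five-membered ring built from two carbons, one nitrogen and two oxygens. In that ring C7 is joined to N1 and O8, N1 is joined to O5, and C6 lies between O5 and O8 and carries a carbonyl oxygen outside the ring. The right side holds two molecules: the isocyanate `CC(C)(C)[C:2](C)(C)[N:1]=[C:7]=[O:8]` and carbon dioxide `O=[C:6]=[O:5]`. The one new bond is C2-N1, as C2 passes from C7 to N1. C2-C7 breaks, N1-O5 breaks and C6-O8 breaks. C7-O8 rises to a double bond, and in the isocyanate C7 stands between N1 and O8. O5-C6 rises to a double bond, and C6 leaves with O5 and its carbonyl oxygen as carbon dioxide. Both levels are run on one set of geometries, from B3LYP-D3(BJ)/def2-SVP; reaction energies are differences between the separate, relaxed molecules of the two sides; the energies are electronic, in the gas phase. For this step the calculation gives a reaction energy of -40.6 kcal/mol at M06-2X/def2-TZVP and of -39.2 kcal/mol at ωB97M-V/def2-TZVP; the shift is +1.4 kcal/mol. For this class (256 counted steps), the median shift is +1.6 kcal/mol, with eight of ten between +1.4 kcal/mol and +1.9 kcal/mol; this step, one of those counted, lies at the lower end of that span. For a further step in this class, add 1.6 kcal/mol to the value at M06-2X/def2-TZVP, and the result estimates that step's reaction energy at ωB97M-V/def2-TZVP, allowing 0.3 kcal/mol, that span's farthest reach from its median; that margin is on the change of level alone. This step by the rule: -40.6 kcal/mol plus 1.6 kcal/mol comes to -39.0 kcal/mol, against -39.2 kcal/mol at ωB97M-V/def2-TZVP, a gap of 0.2 kcal/mol, inside the margin.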